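`[N-:4]=[N+:9]=[O:8].COC(OC)/[CH:3]=[CH:5]/C>>COC(OC)[C@@H:3]1[N:4]=[N:9][O:8][C@H:5]1C`

`[N-:4]=[N+:9]=[O:8].C/[CH:5]=[CH:3]/CC#N>>C[C@@H:5]1[O:8][N:9]=[N:4][C@H:3]1CC#N`

Each of the two reactions drawn here, read from left to right, is a 1,3-dipolar cycloaddition of nitrous oxide to an alkene.

The one change between the two structures is the group on C3: the dimethoxymethyl member has a dimethoxymethyl group there, a carbon carrying two methoxy groups and a hydrogen, and the cyanomethyl member has a cyanomethyl group, a methylene joined to a cyano group. Everything else in the drawings is shared. One partner in each reaction is nitrous oxide, a chain of three atoms, with N9 in the middle carrying the positive formal charge, N4 at one end carrying the negative formal charge and O8 at the other end. The other partner is an open-chain alkene with its double bond between C3 and C5, and C5 carries a methyl group. Two bonds form: O8-C5 and N4-C3. No bond breaks as drawn. C5-C3 drops to a single bond, and O8-N9 drops to a single bond. The changed group stands directly on C3, one of the two carbons that gains a new bond. Each product is a ring of five atoms, C3, N4, N9, O8 and C5, with a double bond between N4 and N9.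

Each structure is optimised at B3LYP-D3(BJ)/def2-SVP, and the harmonic frequencies are computed on it at the same level; gaps of 1.0 kcal/mol or less are left uncalled; both members' barriers are counted from the separated molecules; the barriers are given at B3LYP-D3(BJ)/def2-SVP, in the gas phase, all of them; 298.15 K and 1 atm, ideal gas, are the conditions of the free energies; two freely moving molecules have become one body at the saddle point, which trades translation and rotation for vibration, and the free energy counts this trade where the electronic energy does not.

In electronic energy, the dimethoxymethyl member has a barrier of 22.0 kcal/mol and the cyanomethyl member one of 23.8 kcal/mol; the gap is 1.8 kcal/mol, and the lower barrier is the dimethoxymethyl member's.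

In free energy one finds a barrier of 34.1 kcal/mol for the dimethoxymethyl member and of 35.6 kcal/mol for the cyanomethyl member; the gap is 1.5 kcal/mol, and the lower barrier is the dimethoxymethyl member's.

The change from electronic energy to free energy moves the dimethoxymethyl member's barrier by +12.1 kcal/mol and the cyanomethyl member's by +11.8 kcal/mol; the gap, the cyanomethyl member's barrier less the dimethoxymethyl member's, goes from +1.8 kcal/mol to +1.5 kcal/mol: a move of 0.3 kcal/mol.

For the 214 pairs counted in this class, which 201 reactions make up, a barrier's move has a median size of 12.1 kcal/mol, a gap's move one of 0.3 kcal/mol, and eight of ten gaps move by no more than 0.7 kcal/mol; among the 120 pairs with a called gap in electronic energy the order is the same in free energy for 103, the other way round for none and too close to call for 17; this pair is among those counted.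

If a further pair of this class is in question, carry the gap over from electronic energy to free energy unchanged and allow 0.7 kcal/mol, which covers eight cases of ten; the barriers themselves move at least twice as far: 12.1 kcal/mol in the median against 0.3 kcal/mol; none of these numbers says how accurate the harmonic treatment is.

The gap of this pair moves by 0.3 kcal/mol, which lies within the 0.7 kcal/mol that covers eight cases of ten; and the order stands: the lower barrier is the dimethoxymethyl member's in electronic energy and in free energy.

How often such an estimate holds was counted on some computed cases of the class; for further cases it may hold less often.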